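`COc1cccc([C:8]#[N+:1][CH-:9]/[CH:2]=[CH:7]\[CH3:3])c1`

Take the two bonds that have to be made and broken, H3-C8 and H3-C3, and keep your eye on them in the reaction as drawn: `COc1cccc([C:8]#[N+:1][CH-:9]/[CH:2]=[CH:7]\[CH3:3])c1>>COc1cccc(/[CH:8]=[N:1]/[CH:9]=[CH:2]\[CH:7]=[CH2:3])c1`. The step drawn here, read from left to right, is a [1,6] shift of hydrogen from a methyl group, cis to the dipole on the far carbon of the vinyl group, to the nitrile carbon of a C-vinyl nitrile ylide, giving a 2-azatriene.

What is the reactant, then? You have an open chain with a formal positive charge on N1 and a formal negative charge on C9. C8 carries a benzene ring with a methoxy group meta to it, and a triple bond joins C8 to N1. C9 bears one hydrogen. C3 is the methyl carbon, with H3 among its three hydrogens. And the product? It is an uncharged open chain in which C8 bears the former H3 as well as the benzene ring, and a double bond joins C8 to N1. What happens to H3? It leaves C3 and passes to C8: H3-C3 breaks and H3-C8 forms. Now follow the carbon chain. C3-C7 rises to a double bond, and C3 becomes a methylene end. C7-C2 drops to a single bond. C2-C9 rises to a double bond.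

Every structure stays as optimised in the gas phase; a solvent model changes the energy alone; each barrier stands above the reactant at its lowest located minimum; all barriers rest on electronic energies from B3LYP-D3(BJ)/def2-SVP. From the gas phase to a conductor-like polarizable continuum model of toluene this step's barrier goes from 11.5 kcal/mol to 12.1 kcal/mol: the change of medium shifts the barrier by +0.6 kcal/mol. Among the steps counted for the class, 166 in all, a median shift of +0.6 kcal/mol is found, and a span of +0.4 kcal/mol to +0.8 kcal/mol for eight of ten; this step belongs to those counted and lies within that span. When a further step of the class is taken up, the estimate of the barrier in the conductor-like model of toluene is the value in the gas phase plus 0.6 kcal/mol; that estimate has a margin of 0.2 kcal/mol, the farthest that the span runs from its median; the margin is as wide as the shift scatters in the class and says nothing of a model's accuracy. For the step at hand, 11.5 kcal/mol plus 0.6 kcal/mol gives 12.1 kcal/mol, the very value computed in the conductor-like model of toluene, to the tenth; the barrier in the gas phase, left as it is, lies 0.6 kcal/mol from the value computed in the conductor-like model of toluene.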